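Note to self on `CC[S@@:7](=O)C1CC1.C[C:3](=[O:8])[O:9][OH:4]>>CC[S@@:7](=O)(C1CC1)=[O:4].C[C:3]([OH:8])=[O:9]`: S7-O4 forms, H4-O8 forms, O4-H4 breaks and O4-O9 breaks. Two bonds made, two broken, all in the same step. Inside the peracid the carbon skeleton stays, but the drawing moves the double bond on C3: C3-O8 drops to a single bond, and O9-C3 rises to a double bond. Follow the atoms. H4 moves from O4 to O8, and O4 moves from O9 to S7. On the sulfur side, S7 keeps its ethyl group, its oxygen and its three-membered carbon ring. The sulfoxide ends as `CCS(=O)(=O)C1CC1` and the peracid ends as `CC(=O)O`.

The step drawn here, read from left to right, is an oxidation of a sulfoxide to a sulfone by a peracid. The barrier is computed for the neutral sulfoxide and the neutral peracid in the gas phase, so it gives no rate, and this step alone does not show how a sulfoxide compares with its sulfide.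

Open questions for this one saddle point. How high is the barrier? What reaction energy comes with it? How far does each number differ from level to level?

The saddle point and the minima on both sides were optimised at B3LYP-D3(BJ)/def2-SVP, and every other level here is a single point on those structures. One convention for these notes: barriers are counted from the separated molecules; unless something else is named they are given in electronic energy, in the gas phase, at B3LYP-D3(BJ)/def2-SVP. Start at the geometry's own level, where the calculation has a barrier of 6.1 kcal/mol at B3LYP-D3(BJ)/def2-SVP in the gas phase, in electronic energy, above the separated molecules. The whole step comes with a -53.6 kcal/mol reaction energy at B3LYP-D3(BJ)/def2-SVP in the gas phase, in electronic energy, between the separate, relaxed molecules of the two sides.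

Now the basis set changes and the functional's name stays. What does that single point say? It gives a barrier of 6.8 kcal/mol at B3LYP-D3(BJ)/def2-TZVP//B3LYP-D3(BJ)/def2-SVP in the gas phase, in electronic energy, above the separated molecules. For the reaction, the entry is a -69.7 kcal/mol reaction energy at B3LYP-D3(BJ)/def2-TZVP//B3LYP-D3(BJ)/def2-SVP in the gas phase, in electronic energy, between the separate, relaxed molecules of the two sides. Against the starting level: in electronic energy in the gas phase, the change from B3LYP-D3(BJ)/def2-SVP to B3LYP-D3(BJ)/def2-TZVP//B3LYP-D3(BJ)/def2-SVP moves the barrier, counted from the separated molecules, by 0.7 kcal/mol, which counts as about the same.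

Next name on my list, taken with one basis set and then the other. The single point at PBE0-D3(BJ)/def2-SVP has a barrier of 9.9 kcal/mol at PBE0-D3(BJ)/def2-SVP//B3LYP-D3(BJ)/def2-SVP in the gas phase, in electronic energy, above the separated molecules. Its reaction entry is a -57.5 kcal/mol reaction energy at PBE0-D3(BJ)/def2-SVP//B3LYP-D3(BJ)/def2-SVP in the gas phase, in electronic energy, between the separate, relaxed molecules of the two sides. In electronic energy in the gas phase, the change from B3LYP-D3(BJ)/def2-SVP to PBE0-D3(BJ)/def2-SVP//B3LYP-D3(BJ)/def2-SVP raises the barrier, counted from the separated molecules, by 3.8 kcal/mol.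

Same name, other basis set. Here the calculation has a barrier of 10.7 kcal/mol at PBE0-D3(BJ)/def2-TZVP//B3LYP-D3(BJ)/def2-SVP in the gas phase, in electronic energy, above the separated molecules. Beside it stands a -72.3 kcal/mol reaction energy at PBE0-D3(BJ)/def2-TZVP//B3LYP-D3(BJ)/def2-SVP in the gas phase, in electronic energy, between the separate, relaxed molecules of the two sides. In electronic energy in the gas phase, the change from B3LYP-D3(BJ)/def2-SVP to PBE0-D3(BJ)/def2-TZVP//B3LYP-D3(BJ)/def2-SVP raises the barrier, counted from the separated molecules, by 4.6 kcal/mol.

Two names remain, each with one basis set. What does M06-2X/def2-TZVP give on these structures? The answer is a barrier of 21.2 kcal/mol at M06-2X/def2-TZVP//B3LYP-D3(BJ)/def2-SVP in the gas phase, in electronic energy, above the separated molecules. The reaction comes out as a -70.8 kcal/mol reaction energy at M06-2X/def2-TZVP//B3LYP-D3(BJ)/def2-SVP in the gas phase, in electronic energy, between the separate, relaxed molecules of the two sides. In electronic energy in the gas phase, the change from B3LYP-D3(BJ)/def2-SVP to M06-2X/def2-TZVP//B3LYP-D3(BJ)/def2-SVP raises the barrier, counted from the separated molecules, by 15.1 kcal/mol.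

Last entry, again a single point. Its barrier entry is a barrier of 17.8 kcal/mol at ωB97M-V/def2-TZVP//B3LYP-D3(BJ)/def2-SVP in the gas phase, in electronic energy, above the separated molecules. For the whole step there is a -71.5 kcal/mol reaction energy at ωB97M-V/def2-TZVP//B3LYP-D3(BJ)/def2-SVP in the gas phase, in electronic energy, between the separate, relaxed molecules of the two sides. In electronic energy in the gas phase, the change from B3LYP-D3(BJ)/def2-SVP to ωB97M-V/def2-TZVP//B3LYP-D3(BJ)/def2-SVP raises the barrier, counted from the separated molecules, by 11.7 kcal/mol.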